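`O=[C:7]1[CH2:8][CH:2]=[CH:4][C@H:6](C2CCCC2)[O:5]1>>O=[C:7]=[O:5].C1CCC(/[CH:6]=[CH:4]/[CH:2]=[CH2:8])C1`

`O=[C:7]1[CH2:8][CH:2]=[CH:4][C@H:6](c2ccccn2)[O:5]1>>O=[C:7]=[O:5].c1ccc(/[CH:6]=[CH:4]/[CH:2]=[CH2:8])nc1`

One class holds both reactions shown: taken from left to right as drawn, either one is a retro-hetero-Diels-Alder loss of carbon dioxide from a 3,6-dihydro-2-pyranone to a diene.

What stays the same in both reactions is the ring on the left-hand side and the carbon dioxide on the right-hand side. Each left-hand side is a single molecule, a six-membered ring with one oxygen atom in the ring. In it, C7 bears the carbonyl oxygen and is bonded to O5 and to the methylene carbon C8; C8 is bonded to C2, C2 is double-bonded to C4, C4 is bonded to C6, and C6 is bonded to O5. Each right-hand side holds two separate molecules: carbon dioxide, built from C7, O5 and the carbonyl oxygen, and an open-chain diene with the carbon sequence C8, C2, C4, C6. C8-C7 breaks and C6-O5 breaks. C8-C2 rises to a double bond, C4-C6 rises to a double bond, O5-C7 rises to a double bond, and C2-C4 drops to a single bond. The one group changed is the substituent on C6: a cyclopentyl ring in the cyclopentyl member, and in the 2-pyridyl member a 2-pyridyl ring, bonded through the ring carbon next to the ring nitrogen. On the left-hand side it sits on C6, an atom whose bonds change; on the right-hand side it sits on the same atom, now the diene end opposite the methylene end C8.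

Reaction energies are ranked with their signs, the more negative being the lower, and not ranked at 1.0 kcal/mol or less apart; the four numbers rest on the structures optimised at B3LYP-D3(BJ)/def2-SVP; one definition serves both members: right-hand side less left-hand side, taken between the separate, relaxed molecules of the two sides; gas phase and electronic energy are common to the four reaction energies. The cyclopentyl member has a reaction energy of 3.7 kcal/mol at B3LYP-D3(BJ)/def2-SVP, the 2-pyridyl member one of -2.9 kcal/mol: a difference of 6.6 kcal/mol, and the 2-pyridyl member lies lower. For the reaction energy at B3LYP-D3(BJ)/def2-TZVP the calculation returns -3.6 kcal/mol for the cyclopentyl member and -9.0 kcal/mol for the 2-pyridyl member: a difference of 5.4 kcal/mol, and the 2-pyridyl member lies lower. Run the 2-pyridyl member's reaction forwards and the cyclopentyl member's backwards, on paper: the energy of that exchange is the 2-pyridyl member's reaction energy less the cyclopentyl member's. As the level changes, the cyclopentyl member's reaction energy shifts by -7.3 kcal/mol, the 2-pyridyl member's by -6.1 kcal/mol; with its sign, the difference is -6.6 kcal/mol before and -5.4 kcal/mol after the change, 1.2 kcal/mol apart. For this class the count runs over 387 pairs, which draw on 306 reactions: the median shift of a reaction energy is 6.6 kcal/mol in size, the median change of a difference 0.3 kcal/mol; eight in ten differences change by 0.8 kcal/mol or less; a lower member can be named at B3LYP-D3(BJ)/def2-SVP in 285 pairs: at B3LYP-D3(BJ)/def2-TZVP the same member is lower in 259, the other in none, and the call is too close in 26; that count includes this pair. If a further pair from the class is to be judged, no correction is applied: the difference at B3LYP-D3(BJ)/def2-SVP is taken over at B3LYP-D3(BJ)/def2-TZVP, and eight times out of ten that misses by 0.8 kcal/mol or less; the lower member stays the lower in 259 of 285 pairs that can be ranked; the 0.3 kcal/mol of a difference compares with 6.6 kcal/mol for a reaction energy on its own: at least double; what is measured is the change of level, not the error of either level. Carried over unchanged, this pair's difference would be off by 1.2 kcal/mol, outside the 0.8 kcal/mol allowed; at B3LYP-D3(BJ)/def2-SVP as at B3LYP-D3(BJ)/def2-TZVP, the lower reaction energy belongs to the 2-pyridyl member.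

How often such an estimate holds was counted on some computed cases of the class; for further cases it may hold less often.

B3LYP-D3(BJ)/def2-TZVP puts the reaction energies too low: on the same geometries ωB97M-V/def2-TZVP gives +3.7 kcal/mol for the cyclopentyl member and -0.8 kcal/mol for the 2-pyridyl member. Whether the step for the cyclopentyl member is uphill or downhill therefore depends on the level.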